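Here is the step on the board: `c1c(ccc(Cn2c3c(nccc3)[c:5]([cH:9]2)C(NC)=O)c1)-c1cn(C)nc1.[CH3:6]>>c1nn(cc1-c1ccc(cc1)CN1[C@@H:9]([C:5](c2ncccc12)C(=O)NC)[CH3:6])C`. The bond we have to make is C9-C6. Among the drawn bonds none has to break, and C5-C9 turns into a single bond. The change drawn is an addition of a small carbon radical to a ring carbon of a five-membered aromatic ring.

Let us read the neighbours of the reacting atoms. C9 carries one hydrogen and is bonded to the ring nitrogen, and that nitrogen bears a benzyl group whose phenyl ring holds a methylpyrazole. C5 carries the methylamide group and is bonded to a fusion carbon of the ring system. The five-membered ring shares an edge with a pyridine ring. The methyl radical brings C6 and its unpaired electron. In the product, C9 holds a hydrogen and the new methyl group, and the unpaired electron is drawn on C5.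

So what do we ask of the saddle point? How far apart are C6 and C9 there, and what has become of the ring bond between C5 and C9? The calculation gives C9-C6 of length 2.24 Å at the saddle, beside C5-C9 at 1.40 Å in the transition state. We put the two other pictures of that ring bond next to it: C5-C9 measuring 1.36 Å at the reactant end of the path and C5-C9 measuring 1.50 Å at the path's product end. The new bond shows C9-C6 of length 1.53 Å at the end of the path.

Now the energies. What is the barrier, and where does the step finish? For these answers, the measure is gas-phase electronic energy, from the isolated molecules. Energies and structures come from OrbMol v2, which is a neural network potential. The step has a 4.8 kcal/mol barrier. Its balance is a reaction energy of -29.6 kcal/mol between the isolated, relaxed molecules of both sides. A single initial conformer stands behind the barrier. The potential aims to copy ωB97M-V/def2-TZVPD. The energy of the separated reactants was raised by four tenths of a kcal/mol, to match DFT on like steps.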